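Notes to self, for later. Two bonds have to change in `C[C:3]([CH3:8])=[CH:2][C-:10](C)[N+:7]#[C:4]c1ccccc1F>>C[C:3](=[CH2:8])/[CH:2]=[C:10](C)\[N:7]=[CH:4]\c1ccccc1F`: H8-C8 breaks and H8-C4 forms. The step drawn here, read from left to right, is a [1,6] shift of hydrogen from a methyl group, cis to the dipole on the far carbon of the vinyl group, to the nitrile carbon of a C-vinyl nitrile ylide, giving a 2-azatriene.

Read the left side along the chain. C8 is a methyl carbon on C3, and C3 carries a second methyl group and a double bond to C2. C2 is joined to C10, which holds the formal minus charge and its own methyl group. C10 is joined to N7, which holds the formal plus charge and a triple link to C4, the nitrile carbon, and C4 carries the benzene ring with its fluorine. So H8 travels from one end of a chain of six heavy atoms, C8, C3, C2, C10, N7, C4, to the other end.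

The right side has no formal charges. There C8-C3 rises to a double bond, C2-C10 rises to a double bond and C3-C2 drops to a single bond. The link from N7 to C4 is drawn double there, and C4 holds the former H8 and the ring. The ring, the second methyl group on C3 and the methyl group on C10 stay as drawn.

Before any numbers, two conventions. What follows is electronic energy at B3LYP-D3(BJ)/def2-SVP in the gas phase, with each barrier counted from the minimum at the reactant end of the path, wherever nothing else is named. By bond order is meant the Wiberg bond order in the IAO basis.

Now follow H8 between C8 and C4. In the calculation, at 51% of the stretch of the path in which the bonds change, the electronic energy at B3LYP-D3(BJ)/def2-SVP in the gas phase is 7.6 kcal/mol above the minimum at the reactant end of the path, with H8-C4 at 1.62 Å (bond order 0.20), H8-C8 at 1.17 Å (0.73).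

Where does the transition state lie? The transition state comes at 62% of the stretch of the path in which the bonds change.

How far has the change in bond order come by that point? The two forming and breaking bonds have made 42% of their change in bond order at the transition state, on average: by that measure (under 40% early, over 60% late) it is central; where it lies on the way, in per cent of the stretch, is another measure. Along the path the bonds change in one stage.

How high is the saddle point? The climb comes out as a barrier of 8.9 kcal/mol at B3LYP-D3(BJ)/def2-SVP in the gas phase, in electronic energy, above the minimum at the reactant end of the path. Beside it stands a barrier of 12.7 kcal/mol at ωB97M-V/def2-TZVP//B3LYP-D3(BJ)/def2-SVP in the gas phase, in electronic energy, above the minimum at the reactant end of the path.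

Then H8-C4 and H8-C8 again: at 96% of the stretch of the path in which the bonds change, the electronic energy at B3LYP-D3(BJ)/def2-SVP in the gas phase is 6.0 kcal/mol below the minimum at the reactant end of the path, with H8-C4 at 1.10 Å (bond order 0.86), H8-C8 at 1.95 Å (0.05).

Careful: the point at 96% of that stretch is not the path's end: its energy stands 14.8 kcal/mol above the minimum at the product end of the path. For the step, the calculation gives a reaction energy of -20.8 kcal/mol at B3LYP-D3(BJ)/def2-SVP in the gas phase, in electronic energy, between the minima at the two ends of the path.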